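`[CH2:6]=[N+:2]=[N-:3].CN(Cc1ccccc1)[C:7]#[N:8]`

Ring first. Five atoms take part in it: C6, N2 and N3 from one partner, N8 and C7 from the other, and they close in the sequence C6, N2, N3, N8, C7, back to C6. Here is the step as drawn, labels included, so I can check every atom later: `[CH2:6]=[N+:2]=[N-:3].CN(Cc1ccccc1)[C:7]#[N:8]>>CN(Cc1ccccc1)[C:7]1=[N:8][N:3]=[N:2][CH2:6]1`. As drawn, from left to right, this step is a 1,3-dipolar cycloaddition of a diazo compound to a nitrile.

Taking the two sides apart. The left partner, `[CH2:6]=[N+:2]=[N-:3]`, is a chain of three heavy atoms: C6 is a methylene end, N2 in the middle carries the formal plus charge, and N3 at the other end carries the formal minus charge. The right partner, `CN([C:7]#[N:8])Cc1ccccc1`, brings the cyano group, C7 triple-bonded to N8, and C7 also sits on a nitrogen that carries a methyl group and a benzyl group. That nitrogen and its two groups stay outside the ring.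

Two bonds form: C6-C7 and N3-N8. Each end of the chain meets one end of the cyano group: C6 goes to C7, N3 goes to N8. C6-N2 drops to a single bond. C7 and N8 start triple-bonded and stand double-bonded in `CN(Cc1ccccc1)[C:7]1=[N:8][N:3]=[N:2][CH2:6]1`, where N2 and N3 are double-bonded and the formal charges are gone.

Now the conventions for the numbers, written down once so I stop mixing them up. Unless something else is named, an energy here is an electronic energy at B3LYP-D3(BJ)/def2-SVP in the gas phase, and a barrier is counted from the complex of the two partners. By bond order is meant the Wiberg bond order in the IAO basis.

Start with the distances C6-C7 and N3-N8. 24% into the stretch of the path in which the bonds change, the electronic energy at B3LYP-D3(BJ)/def2-SVP in the gas phase stands at 22.5 kcal/mol above the complex of the two partners; C6-C7 is 2.27 Å long (bond order 0.22), N3-N8 is 2.44 Å long (0.13).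

Where does the transition state lie? The transition state comes at 36% of the stretch of the path in which the bonds change. How high is the saddle point? The calculation finds a 24.2 kcal/mol barrier in electronic energy above the complex of the two partners at B3LYP-D3(BJ)/def2-SVP in the gas phase. Beside it stands a 25.0 kcal/mol barrier in electronic energy above the complex of the two partners at ωB97M-V/def2-TZVP//B3LYP-D3(BJ)/def2-SVP in the gas phase. How far have the bond changes come at that point? Judged by how far the bond changes have come at the transition state, 30% on average (under 40% early, over 60% late), the transition state is early; the per cent of the stretch says where it lies on the way, which is another measure. Along the path the bonds change in one stage.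

Now C6-C7 and N3-N8 again, on the product side of the saddle point. 74% into the stretch of the path in which the bonds change, the electronic energy at B3LYP-D3(BJ)/def2-SVP in the gas phase stands at 3.7 kcal/mol above the complex of the two partners; C6-C7 is 1.57 Å long (bond order 0.91), N3-N8 is 1.92 Å long (0.72). At 74% of that stretch the path is not yet at its end: the energy there lies 22.0 kcal/mol above the minimum at the product end of the path. Computed for the step is a reaction energy in electronic energy between the minima at the two ends of the path at B3LYP-D3(BJ)/def2-SVP in the gas phase that comes to -18.3 kcal/mol.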